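Note to self, the step on the page: `C(C(C)(N(Cl)Cl)C)C(N([CH2:7]CS(O)(=O)=O)C)=O.C1([N:5]([O:8])C(c2ccccc12)=O)=O>>CC(CC(=O)N([CH:7]CS(=O)(=O)O)C)(C)N(Cl)Cl.C1(c2c(C([N:5]1[OH:8])=O)cccc2)=O`.

First thought on seeing the structures: the forecaster reasoned that an electrophilic oxyl should favour a hydridic carbon-hydrogen bond. It reasoned that the amide nitrogen should help by donating its lone pair into the developing radical centre at C7. The forecaster thought this help would be weaker than in an amine, since the carbonyl group would compete for the same lone pair. The sulfonic acid group on the neighbouring carbon was expected to work against the step. The forecaster reasoned that its inductive pull would make C7 less hydridic. It also expected less polar stabilisation of a transition state with charge flowing toward the oxyl. The distant dichloroamino group should have little direct effect.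

For the bond lengths, the forecaster judged the new oxygen-hydrogen bond to be fairly weak. It expected the carbon-hydrogen bond to be slightly stronger than the bond formed, and it expected a mildly endergonic step. The forecaster inferred a somewhat late transition state. It pictured H7 roughly central but nearer oxygen than carbon.

For the barrier, the forecaster pictured a position both activated and deactivated. It expected the lost zero-point energy in the stretching mode to lower the free barrier. It expected the tightening of soft modes at the linear transition state to raise it. The forecaster judged that the two effects would roughly cancel or add slightly.

Now the calculation. This is a hydrogen atom transfer to the phthalimide N-oxyl radical.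

Conventions for the energies: the zero is the complex of the two partners, with gas-phase free energy (Grimme's treatment of low modes, 1 atm and 298 K). Both energies and geometries were produced by OrbMol v2, a neural network potential. The potential approximates ωB97M-V/def2-TZVPD. A small network taught on like steps at the potential's target DFT level adjusted the electronic energies and left the geometries unchanged.

How high is the step? The computation returns a barrier of 21.2 kcal/mol. The blind guess of 14.0 kcal/mol for the barrier ended up 7.2 kcal/mol too low. Only one starting arrangement and conformer of the partners was followed.

On to the geometry, beginning inside the oxyl. N5-O8 joins the radical oxygen to the ring nitrogen. Its length comes to N5-O8 at 1.25 Å at the path's start, N5-O8 at 1.33 Å at the transition state and N5-O8 at 1.36 Å at the path's end.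

Next, the bond that breaks. The optimised structures have a C7-H7 separation of 1.09 Å at the start of the path and C7-H7 at 1.29 Å in the transition structure. The forecast of 1.31 Å for C7-H7 was 0.02 Å too long.

Last, the bond that forms, from H7 to the oxyl oxygen. Here the computed structures show an H7-O8 separation of 0.98 Å at the path's end and H7-O8 at 1.28 Å in the transition state. The guess of 1.19 Å for H7-O8 proved 0.09 Å too short. The drawing leaves out a hydrogen bond from a hydroxyl hydrogen that stays on its atom to a carbonyl oxygen (two bonds from N5), present at all three points. The correction enters the electronic energy only, and the thermal terms are the potential's own.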